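How high is the barrier of this step, when I keep seeing several numbers for one saddle point?

Take the drawing first, `C/[CH:3]=[N+:7](/C)[O-:6].COC(C[C:5]#[CH:8])OC>>COC(C[C:5]1=[CH:8][O:6][N:7](C)[C@H:3]1C)OC`, and look at what sits on the reacting atoms. C3 carries a methyl group and a hydrogen and is double-bonded to N7. N7 carries its own methyl group and O6, with a formal positive charge on N7 and a formal negative charge on O6. C8 is the alkyne end with a hydrogen, and C5 carries a methylene group leading to a carbon with two methoxy groups. The new bonds C3-C5 and O6-C8 form, C3-N7 drops to a single bond, and the triple bond C5-C8 becomes a double bond. The product holds a five-membered ring.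

The step drawn here, read from left to right, is a 1,3-dipolar cycloaddition of a nitrone to an alkyne.

Now think as a forecaster did from these structures alone. The forecaster reasoned that both partners must bend before the bonds can form. It expected the alkyne to bend away from a straight line at both ends. The forecaster judged that the methyl groups and the saturated chain would give no electronic acceleration. The forecaster concluded that the bending cost would set the barrier. The forecaster reasoned that the two new sigma bonds would outweigh the pi bonds given up. It expected the weak alkyne pi bond to add to the release.

To put numbers on this, one convention comes in: unless something else is named, barriers are counted from the separated molecules and given in electronic energy, in the gas phase, at ωB97M-V/def2-TZVP//B3LYP-D3(BJ)/def2-SVP. The calculation arrives at a barrier of 15.3 kcal/mol at ωB97M-V/def2-TZVP//B3LYP-D3(BJ)/def2-SVP in the gas phase, in electronic energy, above the separated molecules. The blind forecast of 24.0 kcal/mol for the barrier in electronic energy above the separated molecules at ωB97M-V/def2-TZVP//B3LYP-D3(BJ)/def2-SVP in the gas phase lies 8.7 kcal/mol over the calculated value.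

That bare electronic energy is the start of the ladder. Zero-point energy comes in with a barrier of 16.8 kcal/mol at ωB97M-V/def2-TZVP//B3LYP-D3(BJ)/def2-SVP in the gas phase, in electronic energy with zero-point energy, above the separated molecules. Enthalpy comes next, with a barrier of 16.1 kcal/mol at ωB97M-V/def2-TZVP//B3LYP-D3(BJ)/def2-SVP in the gas phase, in enthalpy, above the separated molecules. Free energy then brings a barrier of 29.9 kcal/mol at ωB97M-V/def2-TZVP//B3LYP-D3(BJ)/def2-SVP in the gas phase, in free energy (harmonic, 1 atm), above the separated molecules.

Grimme's treatment of low modes gives each vibration an entropy between that of a harmonic oscillator and that of a free rotor, closer to the rotor the softer the vibration, while zero-point energy and enthalpy stay harmonic. That treatment yields a barrier of 30.6 kcal/mol at ωB97M-V/def2-TZVP//B3LYP-D3(BJ)/def2-SVP in the gas phase, in free energy (low modes after Grimme, 1 atm), above the separated molecules. Changing the standard state yields a barrier of 28.0 kcal/mol at ωB97M-V/def2-TZVP//B3LYP-D3(BJ)/def2-SVP in the gas phase, in free energy (harmonic, 1 M), above the separated molecules. The same change in the low-mode treatment yields a barrier of 28.7 kcal/mol at ωB97M-V/def2-TZVP//B3LYP-D3(BJ)/def2-SVP in the gas phase, in free energy (low modes after Grimme, 1 M), above the separated molecules.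

So far every barrier has started from the separated molecules. A second starting point is the complex of the two partners. The calculation places there a barrier of 23.1 kcal/mol at ωB97M-V/def2-TZVP//B3LYP-D3(BJ)/def2-SVP in the gas phase, in electronic energy, above the complex of the two partners. Beside it stands a barrier of 25.3 kcal/mol at ωB97M-V/def2-TZVP//B3LYP-D3(BJ)/def2-SVP in the gas phase, in free energy (low modes after Grimme, 1 atm), above the complex of the two partners. Counted from the complex of the two partners the barrier in electronic energy at B3LYP-D3(BJ)/def2-SVP in the gas phase is 10.2 kcal/mol higher than counted from the separated molecules. The depth of the complex is no sharp number here: in a double-zeta basis close partners borrow each other's basis functions, and that lowers both the complex and the transition state by a few kcal/mol against the separated molecules.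

Now to where the step leads. The step has a -38.3 kcal/mol reaction energy at B3LYP-D3(BJ)/def2-SVP in the gas phase, in electronic energy, between the minima at the two ends of the path. It also has a -40.5 kcal/mol reaction energy at ωB97M-V/def2-TZVP//B3LYP-D3(BJ)/def2-SVP in the gas phase, in electronic energy, between the minima at the two ends of the path. The calculation adds a -48.3 kcal/mol reaction energy at ωB97M-V/def2-TZVP//B3LYP-D3(BJ)/def2-SVP in the gas phase, in electronic energy, between the separate, relaxed molecules of the two sides. The blind forecast of -42.0 kcal/mol for the reaction energy in electronic energy between the separate, relaxed molecules of the two sides at ωB97M-V/def2-TZVP//B3LYP-D3(BJ)/def2-SVP in the gas phase lies 6.3 kcal/mol over the calculated value.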